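`O=[C:2](O)[CH2:3][C:4]#[CH:8]`

C2-C8 has to be made and C3-C2 has to be broken in `O=[C:2](O)[CH2:3][C:4]#[CH:8]>>O=[C:2](O)[CH:8]=[C:4]=[CH2:3]`. Steps of two public data sets, computed anew, with the same pattern of forming, breaking and order-changing bonds between the same elements make up its class.

The reactant is a carboxylic acid with an unbranched chain of four carbons. Its acid carbon C2 bears a carbonyl oxygen and a hydroxyl group and is joined to the methylene carbon C3. C3 bears two hydrogens and is joined on its other side to C4. C4 and C8 share a triple bond at the end of the chain, and C8 bears one hydrogen, so this is a terminal alkyne.

The step is a rearrangement of one molecule, with the same atoms on both sides of the arrow. The whole carboxylic acid group changes its place: it leaves C3 and ends up on C8, the other end of the alkyne. The chain runs C2, C3, C4, C8 in the reactant and C3, C4, C8, C2 in the product. No hydrogen shifts, and both oxygens stay on C2. At the saddle point the reacting atoms C2, C3, C4 and C8 form a ring of four atoms.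

Two further bonds change their order. C3-C4, a single bond in the reactant, rises to a double bond. C4-C8, a triple bond in the reactant, is a double bond in the product.

The product is an allene: C4 now stands between two double bonds, C3 is a methylene end, and C8 bears the carboxylic acid group and one hydrogen.

Gas phase, electronic energies, barriers from the minimum at the reactant end of the path; the geometries come from B3LYP-D3(BJ)/def2-SVP. +1.3 kcal/mol: by so much this step's barrier moves from M06-2X/def2-TZVP, 79.4 kcal/mol, to ωB97M-V/def2-TZVP, 80.7 kcal/mol. Eight of ten of the 32 steps of its class computed alike show a move between -1.4 kcal/mol and +1.7 kcal/mol, with a median of +1.2 kcal/mol: this step lies inside that span. What to allow for on a next step of this class computed alike: 2.6 kcal/mol around the barrier at M06-2X/def2-TZVP with the class's median added, as in eight of ten or more of these steps. This step's own sum, 80.6 kcal/mol, misses its barrier at ωB97M-V/def2-TZVP by 0.1 kcal/mol: within the allowance; without the median added the miss is 1.3 kcal/mol; this step is itself among the 32 steps counted.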